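In `CC(=O)[C:2]#[N+:4][N-:1]C.Cl[C:6]#[CH:8]>>CC(=O)[c:2]1[n:4][n:1](C)[c:6](Cl)[cH:8]1` there are two bonds to make, C2-C8 and N1-C6, and none to break outright. As drawn, from left to right, this step is a 1,3-dipolar cycloaddition of a nitrile imine to an alkyne. The molecule on the left is a short open chain of three heavy atoms, N1, N4 and C2, with a group at each end: a methyl group on N1 and an acetyl group on C2. As drawn, N1 carries the negative formal charge and N4 the positive one. N4 sits in the middle of the chain and bears no group of its own; it is joined to N1 by a single bond and to C2 by a triple bond. The molecule on the right is chloroacetylene, with a triple bond between C6 and C8. C6 bears the chlorine and C8 bears a hydrogen. The labels say which end meets which: C2, the carbon with the acetyl group, meets C8, the carbon with the hydrogen, and N1, the nitrogen with the methyl group, meets C6, the carbon with the chlorine. N4 takes on no new partner. The bonds C2-N4 and C8-C6 stay between the same atoms, and neither is drawn as a triple bond on the right. At the saddle point the reacting atoms C2, N4, N1, C6 and C8 form a ring of five atoms. The product has a new five-membered ring of three carbons and two nitrogens, closed by the new bonds C2-C8 and N1-C6, and it is drawn with no formal charges. In that ring C2 bears the acetyl group, N1 the methyl group, C6 the chlorine and C8 the hydrogen, while N4 bears nothing. Nothing leaves: every atom of both molecules stands in the product.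

In this class two molecules meet at the saddle point; level, geometries and harmonic frequencies: B3LYP-D3(BJ)/def2-SVP; ideal gases, 298.15 K, 1 atm each; barriers count from the separated molecules. A Gibbs free energy of activation adds to the electronic barrier the changes in zero-point energy, thermal enthalpy and, times minus the temperature, entropy. This reaction's barrier: 2.0 kcal/mol in electronic energy, 11.8 kcal/mol in free energy; the correction is +9.8 kcal/mol. The entropy term alone comes to +9.8 kcal/mol: at the saddle point two molecules move as one unit, and free motion has turned into vibration. Over 108 counted reactions of the class: a median of +12.3 kcal/mol, +11.3 kcal/mol to +13.9 kcal/mol for four in five; here it lies under that range. What to try on a further reaction of the class: add 12.3 kcal/mol, allow a margin of 1.6 kcal/mol; at least four cases in five stayed inside that. This reaction's own sum, 14.3 kcal/mol, misses the computed 11.8 kcal/mol by 2.5 kcal/mol: outside the margin.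

How often such an estimate holds was counted on some computed cases of the class; for further cases it may hold less often.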